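Start with only what the drawing can vouch for. The 4-(methoxycarbonyl)phenyl member reacts as `COC(=O)c1ccc([S@@:6](=O)[O:9][CH2:5][CH:3]=[CH2:8])cc1>>COC(=O)c1ccc([S@:6](=O)([CH2:8][CH:3]=[CH2:5])=[O:9])cc1`. In the reactant, a three-carbon chain, C5, C3 and C8, is bonded through C5 to O9, and O9 is bonded to S6. S6 also carries a second oxygen and the aryl ring. In the product, S6 holds C8. C8-S6 forms and C5-O9 breaks, in the same step, while C3-C5 and S6-O9 rise to double bonds and C8-C3 drops to a single bond.

The second member, `[CH2:8]=[CH:3][CH2:5][O:9][S@@:6](=O)c1ccc(F)cc1`, has the same chain and the same reacting atoms. One thing is changed: the group on S6 is 4-fluorophenyl. The changed group therefore stands directly on an atom that gains a bond, and the ester or the fluorine sits on the ring, opposite the carbon bonded to S6.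

What has to be known? Does this one change touch the barrier at all? Does it reach the bond forming at S6, or C5-O9, at the other end of the chain? Does it alter where the step ends? These are questions for the calculation.

A barrier needs a convention: what follows is electronic energy at ωB97M-V/def2-TZVP on geometries from B3LYP-D3(BJ)/def2-SVP in the gas phase wherever nothing else is named, with each barrier counted from the reactant at its lowest located minimum. The first member has a barrier of 36.2 kcal/mol in electronic energy above the reactant at its lowest located minimum at ωB97M-V/def2-TZVP//B3LYP-D3(BJ)/def2-SVP in the gas phase for the 4-(methoxycarbonyl)phenyl member. The second member comes to a barrier of 37.2 kcal/mol in electronic energy above the reactant at its lowest located minimum at ωB97M-V/def2-TZVP//B3LYP-D3(BJ)/def2-SVP in the gas phase for the 4-fluorophenyl member. Set side by side, the barrier in electronic energy above the reactant at its lowest located minimum at ωB97M-V/def2-TZVP//B3LYP-D3(BJ)/def2-SVP in the gas phase of the 4-fluorophenyl member lies 1.1 kcal/mol above that of the 4-(methoxycarbonyl)phenyl member.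

A gap between two barriers says nothing yet about the structures at the saddle points, so each has to be examined. In both members, the reacting atoms at the transition state form a ring of five atoms. Progress along a bond needs a measure too: by bond order is meant the Wiberg bond order in the IAO basis, at B3LYP-D3(BJ)/def2-SVP.

The group was changed on S6. The bond to question now is C8-S6, set against C5-O9. Which of the two has come further in each member? In the calculation, at the transition state of the 4-(methoxycarbonyl)phenyl member, C5-O9 is further along than C8-S6. For the other member, at the transition state of the 4-fluorophenyl member, C5-O9 is further along than C8-S6.

How far has each bond come, and how evenly do they change, across the pair? The two members are about the same in the mean share of their change in bond order that the two forming and breaking bonds have made, the share of its change in bond order that C8-S6 has made, the share of its change in bond order that C5-O9 has made and the synchronicity, all at the transition state.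

Where on the path does the saddle point stand? The transition state is central in both members.

What of the far end of the step, the product `C=CCS(=O)(=O)c1ccc(C(=O)OC)cc1` and its fluorinated counterpart `C=CCS(=O)(=O)c1ccc(F)cc1`? The reaction energy in electronic energy between the separate, relaxed molecules of the two sides at ωB97M-V/def2-TZVP//B3LYP-D3(BJ)/def2-SVP in the gas phase for the 4-(methoxycarbonyl)phenyl member, -11.7 kcal/mol, and that for the 4-fluorophenyl member, -11.3 kcal/mol, are about the same.

One check remains for a sceptic: how far does the gap between the barriers hang on the method? The barrier in electronic energy above the reactant at its lowest located minimum at B3LYP-D3(BJ)/def2-SVP in the gas phase for the 4-fluorophenyl member, 36.3 kcal/mol, is higher than that for the 4-(methoxycarbonyl)phenyl member, 35.0 kcal/mol.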